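What does the step `C[C:6]1=[C:10](c2ccncc2)[O:9][C:4](=[O:5])[C:8]1=[O:7]>>C[C:6]([C:10](c1ccncc1)=[O:9])=[C:8]=[O:7].[C-:4]#[O+:5]` cost, and what does its transition state look like?

Seeing only the structures, the forecaster thought that C4 would leave as carbon monoxide while the other ring atoms would unfold into a ketene. As drawn, from left to right, this step is a loss of carbon monoxide from a furan-2,3-dione to an alpha-oxoketene.

Let us read the drawing together, as patiently as we can. The reactant ring has five atoms. C4 is bonded to O9 and C8, and it carries O5. C8 carries O7, C6 carries the methyl group, and C10 carries the pyridine ring. O9-C4 and C4-C8 both break, so C4 departs with O5 alone.

Now follow the forecaster's reasoning. The forecaster reasoned that O9 would gain stabilisation as it detached from C4 and became a ketone oxygen on C10. It expected C4-C8 to stay somewhat shorter than O9-C4 at the saddle point, since C8 would have to reorganise toward linearity as it became the central carbon of a ketene. The forecaster reasoned that a stable small molecule and a conjugated ketene would form with a large driving force, and it judged the height of the barrier from that. Carbon monoxide should be an excellent leaving fragment, so the forecaster expected both bonds to be substantially stretched but unbroken at the saddle point. The forecaster concluded that the transition state would be central.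

Now to the calculation, and to the geometry before anything else. Along the path, the carbon-oxygen bond begins with an O9-C4 distance of 1.38 Å at the reactant end of the path and comes to an O9-C4 distance of 2.13 Å at the transition state. The forecast of 2.05 Å for O9-C4 was 0.08 Å too short, which counts as a hit. The carbon-carbon bond begins with a C4-C8 distance of 1.55 Å at the reactant end of the path and comes to a C4-C8 distance of 2.13 Å at the transition state. The forecast of 1.85 Å for C4-C8 was 0.28 Å too short.

Bond orders are Wiberg bond orders in the IAO basis and charges are IAO charges, at B3LYP-D3(BJ)/def2-SVP. Take the carbon that departs: the calculation places 0.47 e on C4 at the reactant end of the path and then 0.26 e on C4 at the transition state. Its ring oxygen neighbour has -0.32 e on O9 at the reactant end of the path and then -0.41 e on O9 at the transition state. Its ring carbon neighbour has 0.29 e on C8 at the reactant end of the path and then 0.43 e on C8 at the transition state.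

Next, look at the bonds around the ring. On the departing fragment there is a C4-O5 bond order of 2.41. At the ketene end we find a C8-O7 bond order of 1.97 and a C8-C6 bond order of 1.43. Toward the pyridine ring stand an O9-C10 bond order of 1.60 and a C6-C10 bond order of 1.18. The two bonds that break show an O9-C4 bond order of 0.21 and a C4-C8 bond order of 0.32. O9-C4 has made 80% of its change in bond order, and C4-C8 has made 64% of its change in bond order. The two breaking bonds have made 72% of their change in bond order on average. The blind forecast that the transition state would be central does not hold: this is a late transition state.

That leaves your question about the cost, and energies need their convention. Barriers are counted from the reactant at its lowest located minimum; unless something else is named they are given in free energy (low modes after Grimme, 1 atm), in the gas phase, at ωB97M-V/def2-TZVP//B3LYP-D3(BJ)/def2-SVP. For the overall step, the calculation has a reaction energy in free energy (low modes after Grimme, 1 atm) between the separate, relaxed molecules of the two sides at ωB97M-V/def2-TZVP//B3LYP-D3(BJ)/def2-SVP in the gas phase that comes to 0.3 kcal/mol. At this level, the step is less favourable than the forecaster expected when it guessed a large driving force. The climb itself comes out as a 28.8 kcal/mol barrier in free energy (low modes after Grimme, 1 atm) above the reactant at its lowest located minimum at ωB97M-V/def2-TZVP//B3LYP-D3(BJ)/def2-SVP in the gas phase. The blind forecast of 29.0 kcal/mol for the barrier in free energy (low modes after Grimme, 1 atm) above the reactant at its lowest located minimum at ωB97M-V/def2-TZVP//B3LYP-D3(BJ)/def2-SVP in the gas phase was 0.2 kcal/mol too high, which counts as a hit.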